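At the reactant end of the path two separate molecules lie side by side. One is the alkene `C[C:8](N)=[CH2:6]`, in which C8 carries a methyl group and an amino group and is doubly bonded to the methylene carbon C6. The other is the azide `C[N:5]=[N+:7]=[N-:1]`, a chain of three nitrogen atoms in which N5 bears a methyl group, N7 stands in the middle with a formal positive charge, and N1 is the terminal atom with a formal negative charge.

What has to happen is read from the product `C[N:5]1[N:7]=[N:1][C:8](C)(N)[CH2:6]1`. It is a ring of five atoms: N5, N7, N1, C8 and C6. Two bonds are new. C8-N1 forms, and C6-N5 forms. Within the alkene, C8-C6 drops to a single bond, and within the azide, so does N5-N7. The formal charges on N7 and N1 are gone in the product, and C8 now holds four single bonds, to its methyl group, its amino group, C6 and N1.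

Three questions are open. Do the bonds change in one go or in separate stages? Where on the path does the transition state lie? How high is it?

Some conventions come in here, ahead of any number. For the energies, unless something else is named, an energy here is an electronic energy at B3LYP-D3(BJ)/def2-SVP in the gas phase, and a barrier is counted from the complex of the two partners. For the bonds, the bond orders are of Wiberg's kind, in the IAO basis and the charges are IAO charges.

On the course of the bond changes, the calculation gives a plain answer: along the path the bonds change in one stage. The reacting atoms form a ring of five atoms in the transition state, the same five that make up the ring of the product.

Now a look at the two contacts between the molecules on the way up, C8 to N1 and C6 to N5. How close are the ends, and what has it cost? By the calculation, at 24% of the stretch of the path in which the bonds change the electronic energy at B3LYP-D3(BJ)/def2-SVP in the gas phase is 22.8 kcal/mol above the complex of the two partners, with C8-N1 at 2.37 Å (bond order 0.17), C6-N5 at 2.28 Å (0.19).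

Where does the top come? According to the calculation, the transition state comes at 39% of the stretch of the path in which the bonds change. Taking the bond changes as the yardstick, judged by how far the bond changes have come, the transition state is early.

How high is that top? The path's own level gives a barrier of 24.9 kcal/mol in electronic energy above the complex of the two partners at B3LYP-D3(BJ)/def2-SVP in the gas phase. A second energy on the same geometries gives a barrier of 29.1 kcal/mol in electronic energy above the complex of the two partners at ωB97M-V/def2-TZVP//B3LYP-D3(BJ)/def2-SVP in the gas phase.

How does each new bond place itself within the stretch? For the bond at the substituted carbon, the calculation finds that C8-N1 reaches half of its change at 53% of the stretch of the path in which the bonds change. For the bond at the methylene carbon, it finds that C6-N5 reaches half of its change at 50% of that stretch.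

What remains is the product end, where the ring is to be examined once more at the same two bonds, along with the energy relative to the starting complex. There the calculation finds that at 96% of the stretch of the path in which the bonds change the electronic energy at B3LYP-D3(BJ)/def2-SVP in the gas phase is -10.8 kcal/mol above the complex of the two partners, with C8-N1 at 1.66 Å (bond order 0.84), C6-N5 at 1.53 Å (0.94).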